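`O=C[C:7]1=[CH:8][C@H:2](c2ccccc2)[N:3]=[N:1][CH2:9]1>>O=C[C:7](/[CH:8]=[CH:2]\c1ccccc1)=[CH2:9].[N:3]#[N:1]`

`CCC(=O)[C:7]1=[CH:8][C@H:2](c2ccccc2)[N:3]=[N:1][CH2:9]1>>CCC(=O)[C:7](/[CH:8]=[CH:2]\c1ccccc1)=[CH2:9].[N:3]#[N:1]`

The two reactions drawn here belong to one class: read from left to right, each is a retro-Diels-Alder loss of dinitrogen from a 3,6-dihydropyridazine to a diene.

The one change sits on C7: the formyl member has a formyl group there, the propanoyl member a propanoyl group. Both groups join C7 through their carbonyl carbon, which bears a hydrogen in the formyl member and an ethyl group in the propanoyl member. Everything else in the two starting materials is drawn alike.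

Each is a six-membered ring with two neighbouring nitrogens in it. Going round, C7 is double-bonded to C8, C8 is joined to C2, which carries a phenyl ring and one hydrogen, C2 is joined to N3, N3 is double-bonded to N1, N1 is joined to the methylene carbon C9, and C9 closes back to C7.

In both members the same two bonds break, C2-N3 and C9-N1, and no pair of atoms that stood apart becomes bonded. Along the ring the drawn order changes as well: C2-C8 rises to a double bond, C7-C9 rises to a double bond, C8-C7 drops to a single bond, and N1-N3 rises to a triple bond. The changed group stands on C7, which keeps all three of its neighbours and lies next to C9, one of the two carbons whose bond to nitrogen breaks.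

The ring opens into two products in each member: dinitrogen, made of N1 and N3, and an open-chain diene. In the diene, C9 is a terminal methylene on C7, C7 carries the formyl or propanoyl group, and C8 is bonded to C2 with its phenyl ring, drawn with C7 and the phenyl ring cis across C2-C8.

The two barriers have one kind of zero: the reactant at its lowest located minimum; which barrier is the lower is said only for gaps over 1.0 kcal/mol; every barrier below is an electronic energy in the gas phase; the energies at both levels rest on the geometries optimised at B3LYP-D3(BJ)/def2-SVP.

At B3LYP-D3(BJ)/def2-SVP, the formyl member has a barrier of 7.0 kcal/mol and the propanoyl member one of 8.0 kcal/mol; with 1.0 kcal/mol between the two, the barriers are too close to call.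

At B3LYP-D3(BJ)/def2-TZVP the barrier is 6.0 kcal/mol for the formyl member and 7.2 kcal/mol for the propanoyl member; the formyl member's is the lower by 1.2 kcal/mol.

Between B3LYP-D3(BJ)/def2-SVP and B3LYP-D3(BJ)/def2-TZVP the two barriers move by -1.0 kcal/mol (the formyl member) and -0.8 kcal/mol (the propanoyl member); the gap between the two, counted as the propanoyl member's barrier less the formyl member's, changes from +1.0 kcal/mol to +1.2 kcal/mol, by 0.2 kcal/mol.

Over 315 counted pairs, made of 253 reactions of this class, a single barrier moves by a median of 1.6 kcal/mol, the gap of a pair by a median of 0.3 kcal/mol, signs left aside; eight of ten gaps keep within 0.7 kcal/mol; of the 144 pairs whose gap is called at B3LYP-D3(BJ)/def2-SVP, the order is kept at B3LYP-D3(BJ)/def2-TZVP by 123, turned round by none and too close to call for 21; the count holds this pair too.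

Should a further pair of this class come up, the gap at B3LYP-D3(BJ)/def2-SVP carries over to B3LYP-D3(BJ)/def2-TZVP as it is, within 0.7 kcal/mol in eight cases of ten; against a gap's 0.3 kcal/mol, a barrier's own median move is 1.6 kcal/mol: twice as much or more; these numbers are on the change of level alone, not on how true either level is.

Here the gap moves by 0.2 kcal/mol and so lies within the 0.7 kcal/mol that eight of ten keep; at B3LYP-D3(BJ)/def2-SVP the two are too close to call; at B3LYP-D3(BJ)/def2-TZVP the formyl member has the lower barrier.

How often such an estimate holds was counted on some computed cases of the class; for further cases it may hold less often.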